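We begin with what the forecaster had on the board: the structures, the bonds that change, the level, the medium and the question asked. It had no length, no energy and no bond order from the calculation.

Here is the step as drawn: `CCC[CH2:6][OH:4].COC[N:3]=[CH2:8]>>CCC[CH:6]=[O:4].COC[NH:3][CH3:8]`. The step drawn here, read from left to right, is an uncatalysed transfer of two hydrogens from an alcohol to an imine. Partner A is `CCC[CH2:6][OH:4]`, which bears H4, C6, O4 and H6, and partner B is `[CH2:8]=[N:3]COC`, which bears N3 and C8.

We read the drawing slowly. In partner A a propyl chain hangs on C6, and C6 also carries H6 and the oxygen O4, which in turn carries H4. In partner B a methoxymethyl group stands on N3, and N3 is joined to C8 by a double bond. On the right we find `CCC[CH:6]=[O:4]` and `[CH3:8][NH:3]COC`. H6 has moved from C6 to C8, and H4 has moved from O4 to N3. H6-C8 and H4-N3 form, while H6-C6 and O4-H4 break. C6-O4 rises to a double bond, and C8-N3 drops to a single bond.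

The forecaster reasoned that a transfer of H6 between two carbons would be strongly constrained in its geometry. It thought that both partners would have to distort, with C6 going toward planarity and C8 toward pyramidality. It expected the barrier to pay for both, and it committed to a figure. The forecaster judged that the bonds lost and the bonds gained would come close to balancing in energy, and it concluded that the transition state should sit near the middle of the path. The forecaster thought that the motion of H4 toward N3 would trail the motion of H6 toward C8. It expected H6-C6 to be stretched at the transition state, and it expected O4-H4 to be less advanced. It guessed a length for each.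

Now we turn to the calculation, and to the two partners on their own. Their frontier orbitals are worth a line: partner A has the HOMO of partner A at -7.2 eV at B3LYP-D3(BJ)/def2-SVP, and partner B has the LUMO of partner B at -0.6 eV at B3LYP-D3(BJ)/def2-SVP. The gap from the HOMO of partner A to the LUMO of partner B at B3LYP-D3(BJ)/def2-SVP, 6.6 eV, is smaller than the gap from the HOMO of partner B to the LUMO of partner A at B3LYP-D3(BJ)/def2-SVP, 8.3 eV.

We fix our convention before any energy goes on the board: unless the sentence names something else, read every energy as electronic energy at PBE0-D3(BJ)/def2-TZVP on geometries from B3LYP-D3(BJ)/def2-SVP in the gas phase and every barrier as measured from the separated molecules. The shape of the path comes next, and the path has a single stage. How high is the climb? In the calculation, the barrier in electronic energy above the separated molecules in the gas phase, always with the saddle point and the minima on both sides as optimised at B3LYP-D3(BJ)/def2-SVP, comes to 17.0 kcal/mol at B3LYP-D3(BJ)/def2-SVP, 25.5 kcal/mol at B3LYP/6-31G(d), 28.0 kcal/mol at M06-2X/def2-TZVP, 21.0 kcal/mol at ωB97X-D/def2-SVP and 20.6 kcal/mol at PBE0-D3(BJ)/def2-TZVP. The blind forecast of 33.0 kcal/mol for the barrier in electronic energy above the separated molecules at PBE0-D3(BJ)/def2-TZVP//B3LYP-D3(BJ)/def2-SVP in the gas phase lies 12.4 kcal/mol over the calculated value.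

We move to the geometry, starting with H6 and the carbon it leaves. The calculation has H6-C6 at 1.11 Å at the reactant end of the path and H6-C6 at 1.25 Å at the transition state. The forecast of 1.40 Å for H6-C6 is 0.15 Å longer than the calculated value.

On the hydroxyl side, the optimised structures carry O4-H4 at 0.98 Å at the reactant end of the path and O4-H4 at 1.30 Å at the transition state. The forecast of 1.15 Å for O4-H4 is 0.15 Å shorter than the calculated value.

Now the receiving atoms. Here we read H6-C8 at 1.53 Å and H4-N3 at 1.19 Å. The other end of the path shows H6-C8 at 1.11 Å at the product end of the path and H4-N3 at 1.02 Å.

Lengths alone leave us one step short, and we need a definition for the next question: by bond order is meant the Wiberg bond order in the IAO basis, by charge the IAO charge, at B3LYP-D3(BJ)/def2-SVP. So how far has each bond come? The bond order of H6-C6 at the transition state, 0.61, is larger than that of O4-H4, 0.35. The bond order of H6-C8 at the transition state, 0.32, is smaller than that of H4-N3, 0.54. The two bonds between heavy atoms stand at C6-O4 with a bond order of 1.25 at the transition state and C8-N3 with a bond order of 1.46.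

On the carbon side of the transfer, H6-C6 has covered 35% of the way to its product bond order, and H6-C8 has covered 34% of the way to its product bond order. On the oxygen and nitrogen side, O4-H4 has covered 57% of the way to its product bond order, and H4-N3 has covered 56% of the way to its product bond order. The blind forecast that H4 would trail H6, with O4-H4 less advanced than H6-C6, does not hold: H4 leads. Across the four, the four forming and breaking bonds have made 46% of their change in bond order on average. We also write up a synchronicity of 0.84 at the transition state. The blind forecast that the transition state would be central holds: this is a central transition state.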